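The forecaster had before it the drawn structures of the two reactants and of the product, the list of bonds that change, and the method; no geometry, no energy and no bond order of the calculation was available to it. The structures themselves say the following. Partner A is `C[C:5]#[N+:3][O-:2]`, which bears O2, N3 and C5, and partner B is `O=C1CCC[CH:4]=[C:1]1Cl`, which bears C1 and C4. In partner A a methyl group sits on C5, the formal positive charge is on N3 and the formal negative charge on O2. In partner B the chlorine stands on C1, which is also joined to the carbonyl carbon of the six-membered ring, and C4 carries one hydrogen. C5-C1 forms and O2-C4 forms, so a five-membered ring is fused onto the six-membered one, and C1 ends up with four substituents other than hydrogen.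

The forecaster reasoned that the empty orbital of the alkene has its largest coefficient on C4. It reasoned, mistakenly, that the carbon end of the dipole would normally go there, and that joining C5 to C1 was therefore a mismatch; the match for that large coefficient is the nucleophilic end, which in a nitrile oxide is the oxygen. From this supposed mismatch, from the chlorine and the carbonyl group around C1 and from the pyramidalisation demanded of the ring double bond, it expected a barrier above that of an addition to a simple terminal alkene. For the geometry, the forecaster assumed that the carbon-carbon bond would form ahead of the carbon-oxygen bond. It expected C5-C1 to be stretched beyond its usual value at the saddle point, and it expected O2-C4 to be the longer of the two contacts. The forecaster judged that the carbon-carbon bond would be appreciably developed, and on that ground it guessed a central transition state.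

Now the computed path. The path has a single stage, and the reacting atoms form a ring of five at the saddle point, which has a single imaginary frequency of 453i cm-1. The optimised saddle point shows C5-C1 at 2.22 Å at the transition state. The forecast of 2.20 Å for C5-C1 is 0.02 Å shorter than the calculated value and counts as a hit. The second contact appears as O2-C4 at 2.11 Å. On this length, the forecast of 2.45 Å for O2-C4 is 0.34 Å longer than the calculated value. For scale, the finished ring has C5-C1 at 1.52 Å at the product end of the path and O2-C4 at 1.45 Å.

How far have the bonds come at that point? A convention is needed here: bond orders are Wiberg bond orders in the IAO basis and charges are IAO charges, at B3LYP-D3(BJ)/def2-SVP. In these terms, the bond order of C5-C1 at the transition state, 0.29, and that of O2-C4, 0.32, are about the same. Within partner A the analysis finds a C5-N3 bond order of 2.13 at the transition state and an N3-O2 bond order of 1.34, and within partner B a C1-C4 bond order of 1.46. Measured against the whole change, on average the two forming bonds stand at 32% of their change in bond order. As to the position along the path, the blind forecast that the transition state would be central does not hold: this is an early transition state.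

The energies remain, and they too need a convention: unless something else is named, an energy here is an electronic energy at ωB97M-V/def2-TZVP on geometries from B3LYP-D3(BJ)/def2-SVP in the gas phase, and a barrier is counted from the complex of the two partners. Bending the linear dipole is one part of the cost, and the electronic distortion energy of partner B at B3LYP-D3(BJ)/def2-SVP in the gas phase, 6.9 kcal/mol, is smaller than that of partner A, 22.5 kcal/mol. Against this cost stands an electronic interaction energy of -24.1 kcal/mol between the two distorted partners at the transition state at B3LYP-D3(BJ)/def2-SVP in the gas phase. The medium also enters: going from the gas phase to the SMD (solvation model based on density) continuum model of toluene at B3LYP-D3(BJ)/def2-SVP, in electronic energy, raises the barrier, counted from the separated molecules, by 3.2 kcal/mol, and going from the gas phase to the SMD (solvation model based on density) continuum model of acetonitrile at B3LYP-D3(BJ)/def2-SVP, in electronic energy, raises the barrier, counted from the separated molecules, by 4.1 kcal/mol. Between the two minima the calculation finds a reaction energy in electronic energy between the minima at the two ends of the path at ωB97M-V/def2-TZVP//B3LYP-D3(BJ)/def2-SVP in the gas phase that comes to -34.7 kcal/mol. The height of the saddle point depends on the functional: one result is a barrier of 17.0 kcal/mol in electronic energy above the complex of the two partners at PBE0-D3(BJ)/def2-TZVP//B3LYP-D3(BJ)/def2-SVP in the gas phase, and another is a barrier of 22.2 kcal/mol in electronic energy above the complex of the two partners at M06-2X/def2-TZVP//B3LYP-D3(BJ)/def2-SVP in the gas phase. The reference method yields a barrier of 18.8 kcal/mol in electronic energy above the complex of the two partners at ωB97M-V/def2-TZVP//B3LYP-D3(BJ)/def2-SVP in the gas phase. The blind forecast of 16.5 kcal/mol for the barrier in electronic energy above the complex of the two partners at ωB97M-V/def2-TZVP//B3LYP-D3(BJ)/def2-SVP in the gas phase lies 2.3 kcal/mol under the calculated value.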